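I read a scheme like this by looking at what hangs on the reacting atoms. The isobutyl member shows the whole change in one line: `CC(C)[CH2:8][C:3](=[O:6])[N-:7][N+:2](C)(C)C>>CC(C)[CH2:8][N:7]=[C:3]=[O:6].C[N:2](C)C`. The carbonyl carbon C3 holds three neighbours: the oxygen O6, the nitrogen N7 and the methylene carbon C8. N7 carries a formal negative charge. Its other neighbour is N2, which bears three methyl groups and a formal positive charge. The molecule as a whole is neutral, with the two charges on neighbouring atoms.

On the right side of the scheme stand two neutral molecules. One is trimethylamine, `C[N:2](C)C`, which has taken N2 away with its three methyl groups. The other is an isocyanate, in which N7 now sits between C8 and C3. Three bonds are redrawn: C8-N7 forms, C8-C3 breaks and N7-N2 breaks. C3-N7 rises to a double bond on the way. C3 ends with just two neighbours, N7 and O6, and C8 keeps its two hydrogens on both sides of the scheme.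

All four members share this core, and the change is drawn as one step. What varies is the group on C3. Each of the four groups joins C3 through a methylene carbon, and that carbon is C8, the atom that moves to N7. The difference sits on the atom attached to C8. In the isobutyl member, `CC(C)[CH2:8][C:3](=[O:6])[N-:7][N+:2](C)(C)C`, C8 carries a carbon with two methyl groups. In the propyl member, `CC[CH2:8][C:3](=[O:6])[N-:7][N+:2](C)(C)C`, it carries a two-carbon chain, and in the ethyl member, `C[CH2:8][C:3](=[O:6])[N-:7][N+:2](C)(C)C`, a single methyl group. The cyanomethyl member, `C[N+:2](C)(C)[N-:7][C:3](=[O:6])[CH2:8]C#N`, has a cyano group on C8, and that group travels with C8 into the isocyanate `N#C[CH2:8][N:7]=[C:3]=[O:6]`. The drawings fall into two sets: three members whose groups hold only carbon and hydrogen, and one whose group holds the nitrogen of a cyano group. Among the three, the isobutyl group alone is branched, and the branch sits on the carbon next to C8.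

From these structures a forecaster expected a clear ranking of the barriers. The forecaster pictured a transition state with C8 bridging C3 and N7. It reasoned that N7 would run short of electrons as the amine left. It reasoned that the moving group would carry partial positive character. In the forecaster's view a moving group rich in electrons should lower the barrier. The cyano group on C8 was expected to pull electron density away from the moving carbon. That should give the cyanomethyl member clearly the highest barrier of the four. Among the plain alkyl groups, the forecaster reasoned that longer or more branched chains would be slightly better donors. The isobutyl member should therefore come lowest, the propyl member next and the ethyl member highest of the three.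

Now the calculation. What follows is electronic energy at ωB97M-V/def2-TZVP on geometries from B3LYP-D3(BJ)/def2-SVP in the gas phase wherever nothing else is named, with each barrier counted from the reactant at its lowest located minimum. On the barriers themselves, the blind forecast that the barriers would rise in the order the isobutyl member, the propyl member, the ethyl member and the cyanomethyl member holds as far as the calculation tells them apart: in rising order of the barrier in electronic energy above the reactant at its lowest located minimum at ωB97M-V/def2-TZVP//B3LYP-D3(BJ)/def2-SVP in the gas phase: the ethyl member, 36.4 kcal/mol, and the isobutyl member, 36.7 kcal/mol, and the propyl member, 37.1 kcal/mol, about the same; the cyanomethyl member, 42.2 kcal/mol. Across the series the calculation finds a range of 5.8 kcal/mol between the lowest and the highest value of the barrier in electronic energy above the reactant at its lowest located minimum at ωB97M-V/def2-TZVP//B3LYP-D3(BJ)/def2-SVP in the gas phase in the series. A second figure from the same geometries is a range of 3.4 kcal/mol between the lowest and the highest value of the barrier in electronic energy above the reactant at its lowest located minimum at B3LYP-D3(BJ)/def2-SVP in the gas phase in the series.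

What else moves from member to member along with those barriers? I take one quantity at a time, starting with the energy of the whole change. Set out member by member, in rising order of the reaction energy in electronic energy between the separate, relaxed molecules of the two sides at ωB97M-V/def2-TZVP//B3LYP-D3(BJ)/def2-SVP in the gas phase: the ethyl member, -15.1 kcal/mol, and the propyl member, -15.0 kcal/mol, and the isobutyl member, -14.9 kcal/mol, about the same; the cyanomethyl member, -7.3 kcal/mol.

Then the geometry at the transition state, one bond at a time. What about C8-C3, the bond to the carbonyl carbon? In rising order of the length of C8-C3 at the transition state: the isobutyl member, 1.77 Å, and the ethyl member, 1.78 Å, and the propyl member, 1.78 Å, about the same; the cyanomethyl member, 1.90 Å. What about N7-N2, the bond to the departing amine? In rising order of the length of N7-N2 at the transition state: the cyanomethyl member, 2.16 Å; the ethyl member, 2.23 Å, and the propyl member, 2.23 Å, and the isobutyl member, 2.24 Å, about the same. And C8-N7, the bond that forms? The three alkyl members show C8-N7 at 2.02 Å at the transition state of the isobutyl member, C8-N7 at 2.02 Å at the transition state of the propyl member and C8-N7 at 2.03 Å at the transition state of the ethyl member. Beside them stands C8-N7 at 2.05 Å at the transition state of the cyanomethyl member.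

Lengths are one measure, and I also want the bond orders. Bond orders are Wiberg bond orders in the IAO basis, at B3LYP-D3(BJ)/def2-SVP. The transition state is central in all four members. On average the three forming and breaking bonds stand at 53% of their change in bond order at the transition state of the isobutyl member, and on average the three forming and breaking bonds stand at 53% of their change in bond order at the transition state of the cyanomethyl member. On average the three forming and breaking bonds stand at 52% of their change in bond order at the transition state of the propyl member, and on average the three forming and breaking bonds stand at 52% of their change in bond order at the transition state of the ethyl member.

How evenly do the three bonds move? The structures give a synchronicity of 0.77 at the transition state of the isobutyl member and a synchronicity of 0.80 at the transition state of the cyanomethyl member. The other two members have a synchronicity of 0.77 at the transition state of the propyl member and a synchronicity of 0.77 at the transition state of the ethyl member.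

Which bond has moved the furthest inside a given structure? At the transition state of the isobutyl member, N7-N2 is further along than C8-N7, and at the transition state of the isobutyl member, C8-C3 is less advanced than N7-N2. At the transition state of the propyl member, C8-N7 is less advanced than N7-N2, and at the transition state of the propyl member, N7-N2 is further along than C8-C3. N7-N2 is further along than C8-N7 at the transition state of the ethyl member, and at the transition state of the ethyl member, C8-C3 is less advanced than N7-N2. At the transition state of the cyanomethyl member, C8-N7 is less advanced than N7-N2.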